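How high is the barrier of this step in two kinds of calculation, and what should I allow for on a next step of its class?

Start from the reaction as drawn: `CC(C)(C)O[C:4]1=[C:3](Cl)[CH2:1][S:8](=O)(=O)[CH2:5]1>>CC(C)(C)O[C:4]([C:3](Cl)=[CH2:1])=[CH2:5].O=[S:8]=O`.

As drawn, from left to right, this step is a cheletropic loss of sulfur dioxide from a 3-sulfolene to a diene.

Now the bonds, by their labels. Two bonds have to break, C1-S8 and C5-S8, and these are the two bonds that hold the sulfur atom S8 in the ring. No bond forms between atoms that are unconnected in the reactant. The new bonding comes from bonds already there: C1-C3 rises to a double bond, and C4-C5 rises to a double bond. C3-C4, the double bond of the reactant, drops to a single bond.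

Look next at what sits on these atoms. The reactant `CC(C)(C)O[C:4]1=[C:3](Cl)[CH2:1][S:8](=O)(=O)[CH2:5]1` is a five-membered ring made of C1, C3, C4, C5 and S8. S8 carries two oxygens, each joined to it by a double bond, and neither of these sulfur-oxygen bonds is on the list of changes. C1 and C5 are methylene carbons, each bearing two hydrogens. The two differ in their neighbours: C1 is bonded to C3, which bears the chlorine, and C5 is bonded to C4, which bears an oxygen. That oxygen carries a tert-butyl group, three methyl groups on one carbon, and no bond in this group changes.

The product `[CH2:1]=[C:3](Cl)[C:4](=[CH2:5])OC(C)(C)C` is an open chain with methylene ends at C1 and C5, and S8 departs with its two oxygens as `O=S=O`.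

Gas phase, electronic energies, barriers from the reactant at its lowest located minimum; the geometries come from B3LYP-D3(BJ)/def2-SVP.

20.7 kcal/mol at B3LYP/def2-SVP, 21.2 kcal/mol at B3LYP-D3(BJ)/def2-SVP: this step's barrier moves by +0.5 kcal/mol between the two.

Of its class 477 steps are computed alike: for them that move has a median of 0.0 kcal/mol, and eight of ten lie between -1.0 kcal/mol and +1.1 kcal/mol: this step lies inside that span.

Between B3LYP/def2-SVP and B3LYP-D3(BJ)/def2-SVP the class's median move is small, 0.0 kcal/mol: on a next step of this class computed alike it is the allowance that counts: 1.1 kcal/mol around the barrier at B3LYP/def2-SVP with the median added, as in eight of ten or more of these steps.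

This step's own sum, 20.7 kcal/mol, misses its barrier at B3LYP-D3(BJ)/def2-SVP by 0.5 kcal/mol: within the allowance. B3LYP-D3(BJ)/def2-SVP puts this step's barrier too low: on the same geometries ωB97M-V/def2-TZVP gives 35.0 kcal/mol.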